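`COC[C@@H]1C[C@H:9]2[C:4](=O)[O:2][C@@H:7]1[CH:6]=[CH:8]2`

A: The forecaster thought the story would lie in the bridge made of C4 and O2. The step as drawn is this: `COC[C@@H]1C[C@H:9]2[C:4](=O)[O:2][C@@H:7]1[CH:6]=[CH:8]2>>O=[C:4]=[O:2].COC[C@@H]1C[CH:9]=[CH:8][CH:6]=[CH:7]1`.

B: What class of step are we dealing with?

A: As drawn, from left to right, this step is a retro-Diels-Alder loss of carbon dioxide from the bicyclic adduct of a 2-pyrone and an alkene.

B: Read the drawing for me before we talk about numbers.

A: On the left, C4 and O2 span a carbon ring of six atoms, joining C9 to C7. C4 also carries the carbonyl oxygen. The methoxymethyl group stands on the ring carbon next to C7, and a methylene carbon links that ring carbon to C9. Two bonds break, C7-O2 and C9-C4. O2-C4 rises to a double bond, as do C9-C8 and C6-C7 in the ring, and C8-C6 drops to a single bond.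

B: How did the forecaster weigh the two breaking bonds?

A: It reasoned that C9-C4 would start as the longer of the pair. The forecaster expected that bond to reach the greater length at the transition state. It argued that C7-O2 would start shorter and would reach a shorter length there. The forecaster expected that stretch to get help from carbonyl-like character developing at C4.

B: And the height of the barrier?

A: The forecaster reasoned that the allylic positions at C7 and C9 would let developing radical or ionic character spread into the alkene. That should keep the barrier beneath that of a simple single-bond rupture. It judged that a loss of this kind would need heating and no catalyst, and that the barrier should sit at the height such conditions imply.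

B: What look did it give the transition state?

A: It judged that both bonds would be stretched and the new diene only partly formed, so the transition state should lie near the midpoint of the path. The forecaster concluded that it would be central.

B: Now the calculation. Take the carbon-carbon bond to C4.

A: The optimised structures go from C9-C4 at 1.53 Å at the reactant end of the path to C9-C4 at 1.78 Å at the transition state. The forecast of 2.30 Å for C9-C4 was 0.52 Å too long.

B: The bond to oxygen?

A: For that one the calculation has C7-O2 at 1.45 Å at the reactant end of the path and C7-O2 at 2.19 Å at the transition state. The forecast of 2.10 Å for C7-O2 was 0.09 Å too short, which counts as a hit.

B: Lengths alone leave open how far each bond has come. What do the bond orders say?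

A: The charges are IAO charges and the bond orders are of Wiberg's kind, in the IAO basis, at B3LYP-D3(BJ)/def2-SVP. C9-C4 stands at 37% of its change in bond order at the transition state, and C7-O2 stands at 71% of its change in bond order. The bond order of C7-O2 at the transition state, 0.27, is smaller than that of C9-C4, 0.60. The two breaking bonds have made 54% of their change in bond order on average at the transition state, and the computed structure has a synchronicity of 0.68 at the transition state. The blind forecast that the transition state would be central holds: this is a central transition state.

B: Does anything lie between the two ends of the path?

A: The path runs in one stage, and along the path C7-O2 changes before C9-C4.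

B: And the bonds that stay in place and change their order?

A: At the saddle point the calculation has a C9-C8 bond order of 1.27 at the transition state, a C6-C7 bond order of 1.44 and an O2-C4 bond order of 1.51. Beside them stands a C8-C6 bond order of 1.44.

B: That leaves the energies. Where do they stand?

A: Here the level is ωB97M-V/def2-TZVP//B3LYP-D3(BJ)/def2-SVP in the gas phase, energies are told in electronic energy and a barrier is measured from the reactant at its lowest located minimum, save where something else is named. For the overall step the calculation has a reaction energy that comes to -1.1 kcal/mol between the separate, relaxed molecules of the two sides, in electronic energy at ωB97M-V/def2-TZVP//B3LYP-D3(BJ)/def2-SVP in the gas phase.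

B: And how high is the pass on the way there?

A: The path has to clear a barrier that comes to 40.8 kcal/mol above the reactant at its lowest located minimum, in electronic energy at ωB97M-V/def2-TZVP//B3LYP-D3(BJ)/def2-SVP in the gas phase. The blind forecast of 32.0 kcal/mol for the barrier in electronic energy above the reactant at its lowest located minimum at ωB97M-V/def2-TZVP//B3LYP-D3(BJ)/def2-SVP in the gas phase was 8.8 kcal/mol too low.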